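`C[CH:3]=[N+:9]=[N-:5].CS[C:6](C)=[CH2:1]`

Question: describe how the bonds change along the path of this reaction, where its transition state lies and how high its barrier comes out.

The ring of atoms in which the bonds change has five members: C3, N9 and N5 come from one reactant, C6 and C1 from the other. The reaction as drawn is `C[CH:3]=[N+:9]=[N-:5].CS[C:6](C)=[CH2:1]>>CS[C@@:6]1(C)[C@@H:3](C)[N:9]=[N:5][CH2:1]1`. The step drawn here, read from left to right, is a 1,3-dipolar cycloaddition of a diazo compound to an alkene.

In the first reactant, `C[CH:3]=[N+:9]=[N-:5]`, C3 carries a methyl group and a hydrogen and is doubly bonded to N9, the central nitrogen with the positive formal charge; N5 is the terminal nitrogen, with the negative formal charge. In the second reactant, `[CH2:1]=[C:6](C)SC`, C6 carries a methyl group and a methylthio group and is doubly bonded to C1, a methylene end. The product, `CS[C@:6]1(C)[CH2:1][N:5]=[N:9][C@@H:3]1C`, is a ring in which C3 is joined to C6 and N5 to C1, and C3 and C6 are both stereocentres, each still with its methyl group. Two bonds form, C3-C6 and N5-C1. C3-N9 drops to a single bond, and C6-C1 drops to a single bond. In the drawing N9 and N5 are doubly bonded on both sides of the arrow. Two things remain open: the place of the transition state on the path and the order in which the two new bonds change.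

The setting, unless another is named: electronic energy, B3LYP-D3(BJ)/def2-SVP, the gas phase, with a barrier measured from the complex of the two partners. Bond orders are Wiberg bond orders in the IAO basis and charges are IAO charges.

Look at the distances between C3 and C6 and between N5 and C1: in the calculation, the point at 3% of the stretch of the path in which the bonds change has an electronic energy at B3LYP-D3(BJ)/def2-SVP in the gas phase of 8.7 kcal/mol above the complex of the two partners, with 2.76 Å for C3-C6 (bond order 0.05), 2.61 Å for N5-C1 (0.06).

Where does the transition state lie? The transition state comes at 44% of the stretch of the path in which the bonds change. The climb comes out as a barrier that comes to 18.3 kcal/mol above the complex of the two partners, in electronic energy at B3LYP-D3(BJ)/def2-SVP in the gas phase. Beside it stands a barrier that comes to 20.2 kcal/mol above the complex of the two partners, in electronic energy at ωB97M-V/def2-TZVP//B3LYP-D3(BJ)/def2-SVP in the gas phase.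

How far have the two forming bonds come at the transition state? The two forming bonds have made 35% of their change in bond order at the transition state, on average: by that measure (under 40% early, over 60% late) it is early; where it lies on the way, in per cent of the stretch, is another measure.

Do C3-C6 and N5-C1 change together or one after the other? Along the path C3-C6 and N5-C1 change together. Along the path the bonds change in one stage.

Now to C3-C6 and N5-C1 once more: the point at 50% of the stretch of the path in which the bonds change has an electronic energy at B3LYP-D3(BJ)/def2-SVP in the gas phase of 17.8 kcal/mol above the complex of the two partners, with 2.21 Å for C3-C6 (bond order 0.43), 2.14 Å for N5-C1 (0.43).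

At 50% of that stretch the path is not yet at its end: the energy there lies 43.4 kcal/mol above the minimum at the product end of the path. For the whole step the calculation gives a reaction energy of -25.6 kcal/mol between the minima at the two ends of the path, in electronic energy at B3LYP-D3(BJ)/def2-SVP in the gas phase. With the geometries unchanged, a better level, ωB97M-V/def2-TZVP, gives this step a reaction energy of -33.7 kcal/mol.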